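Which groups sit at the carbons that react? In `C[C:6](=[CH:1]/N)/[C:4](N)=[CH:2]\C>>C[C@@:6]12[C@@H:1](N)[C@:4]1(N)[C@@H:2]2C` the reactant is one open-chain diene with four carbons in a row, C1, C6, C4 and C2, and each of them carries one group: an amino group on C1 and on C4, a methyl group on C6 and on C2. The two chain ends, C1 and C2, also bear one hydrogen each. A class here gathers steps in which the same bonds change; in this step two carbon-carbon bonds form and two carbon-carbon double bonds become single bonds; its fellow members are steps that start from one molecule, from a public data set, recomputed here. Of a structure only the changing bonds, and which of them have an atom in common, decide on membership; 9 non-hydrogen atoms is the largest member's size.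

Which bonds change, and between which atoms? The drawn double bonds are C6-C1 and C4-C2, and a single bond joins C6 to C4 in the middle of the chain. C4-C1 forms between the two carbons that carry amino groups. C6-C2 forms between the two carbons that carry methyl groups. C6-C1 drops to a single bond, and C4-C2 drops to a single bond.

What is new in the product? `C[C@@H:2]1[C@:6]2(C)[C@@H:1](N)[C@:4]12N` holds two three-membered carbon rings with one edge in common, one of C1, C4 and C6, the other of C2, C4 and C6. C4 and C6 now each bear three ring carbons and their one group; C1 and C2 each bear two ring carbons, their group and a hydrogen.

Gas phase, electronic energies, barriers from the minimum at the reactant end of the path; the geometries come from B3LYP-D3(BJ)/def2-SVP. -0.1 kcal/mol: by so much this step's barrier moves from B3LYP/def2-SVP, 77.2 kcal/mol, to B3LYP-D3(BJ)/def2-SVP, 77.1 kcal/mol. For that change the class's median is -0.3 kcal/mol over 53 steps computed alike; eight of ten lie between -1.6 kcal/mol and +0.1 kcal/mol; this step lies inside that span. In the median the class hardly moves, by -0.3 kcal/mol: what matters is the allowance; take the barrier at B3LYP/def2-SVP of a next step computed alike and add the median of its class; the barrier at B3LYP-D3(BJ)/def2-SVP should lie within 1.3 kcal/mol of that: the sum lay that near in eight of ten or more of the steps counted. This step's own barriers, 77.2 kcal/mol at B3LYP/def2-SVP and 77.1 kcal/mol at B3LYP-D3(BJ)/def2-SVP, differ by 0.1 kcal/mol; once the median is added the distance is 0.2 kcal/mol (the sum: 76.9 kcal/mol): within the allowance; for this one step adding the median widens the miss. This step belongs to the 53 steps counted.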